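`Fc1ccccc1[C:3]([CH:4]=[C:7]=[O:8])=[O:10].C[C:2]#[CH:5]>>C[c:2]1[c:7](=[O:8])[cH:4][c:3](-c2ccccc2F)[o:10][cH:5]1`

`c1cc([C:3]([CH:4]=[C:7]=[O:8])=[O:10])ccn1.C[C:2]#[CH:5]>>C[c:2]1[c:7](=[O:8])[cH:4][c:3](-c2ccncc2)[o:10][cH:5]1`

The two reactions drawn here belong to one class: read from left to right, each is a [4+2] cycloaddition of an alpha-oxoketene with an alkyne to a 4H-pyran-4-one.

The 2-fluorophenyl member and the 4-pyridyl member share one partner, propyne, and one reacting chain. Propyne carries its methyl group on C2, its terminal carbon C5 bears a hydrogen, and a triple bond joins C2 and C5. The other molecule in each member is an alpha-oxoketene: C3 holds the carbonyl oxygen O10 and is bonded to C4, which bears a hydrogen and is doubly bonded to the ketene carbon C7, itself doubly bonded to O8. The atoms O10, C3, C4 and C7 make up the chain that meets the alkyne. In both members O10-C5 forms and C7-C2 forms. No bond breaks as drawn. In the same step O10-C3 drops to a single bond, C4-C7 drops to a single bond, C3-C4 rises to a double bond, and C5-C2 drops to a double bond.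

The one group that is changed stands on C3: a 2-fluorophenyl ring in the 2-fluorophenyl member, a 4-pyridyl ring in the 4-pyridyl member. C3 is bonded to O10, an atom that gains a new bond, while C3 itself gains no new bond and loses none. In the 2-fluorophenyl member the fluorine sits on the ring carbon adjacent to the one bonded to C3; in the 4-pyridyl member the ring nitrogen lies para to that carbon. Each product holds a six-membered ring with one ring oxygen. Its ring runs C2, C7, C4, C3, O10, C5 and back to C2, with the methyl group on C2, O8 on C7 as the carbonyl oxygen, and the member's own aryl group on C3.

Which barrier is the lower is said only for gaps over 1.0 kcal/mol; the two barriers have the same kind of zero: the separated molecules; all barriers here are electronic energies in the gas phase; the energies at both levels rest on the geometries optimised at B3LYP-D3(BJ)/def2-SVP.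

At M06-2X/def2-TZVP the calculation gives 26.2 kcal/mol for the 2-fluorophenyl member and 25.1 kcal/mol for the 4-pyridyl member; between the two lies a gap of 1.1 kcal/mol, the 4-pyridyl member being the lower.

For the 2-fluorophenyl member the barrier at ωB97M-V/def2-TZVP is 25.3 kcal/mol, for the 4-pyridyl member it is 24.2 kcal/mol; the gap is 1.1 kcal/mol, and the lower barrier is the 4-pyridyl member's.

The 2-fluorophenyl member's barrier moves by -0.9 kcal/mol from M06-2X/def2-TZVP to ωB97M-V/def2-TZVP, the 4-pyridyl member's by -0.9 kcal/mol: taken as the 4-pyridyl member's barrier less the 2-fluorophenyl member's, the gap is -1.1 kcal/mol before the change and after, the same to the tenth.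

For the 333 pairs counted in this class, which 229 reactions make up, 0.9 kcal/mol is the median size of a barrier's move and 0.3 kcal/mol that of a gap's; eight of ten gaps move by 0.5 kcal/mol or less; among the 231 pairs with a called gap at M06-2X/def2-TZVP the order is the same at ωB97M-V/def2-TZVP for 212, the other way round for none and too close to call for 19; this pair is among those counted.

For a further pair of this class, the gap at M06-2X/def2-TZVP stands for the gap at ωB97M-V/def2-TZVP, give or take 0.5 kcal/mol in eight cases of ten; against a gap's 0.3 kcal/mol, a barrier's own median move is 0.9 kcal/mol: twice as much or more; none of these numbers says how accurate either level is.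

Worked on this pair: a move of 0.0 kcal/mol, within the allowance of 0.5 kcal/mol; the order of the two holds, with the 4-pyridyl member the lower at M06-2X/def2-TZVP as at ωB97M-V/def2-TZVP.

How often such an estimate holds was counted on some computed cases of the class; for further cases it may hold less often.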